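What stands on the page? `N[N:5]=[CH2:1].[H]/N=[CH:9]\[OH:12]>>[H]/N=[CH:9]\[CH2:1][N:5](N)[OH:12]` is the first reaction. `[H]/[N:2]=[CH:10]\C(=O)C=O.[OH2:6]>>O=CC(=O)[CH2:10][NH:2][OH:6]` is the second reaction. I take the starting structures one after the other, and I commit to each atom before I move on.

The first reaction's left side holds a short chain. C1 is a methylene end. It carries a double bond to N5. N5 carries an amino group, so the chain runs from carbon through nitrogen to nitrogen. The partner has a single carbon, C9. Three things hang on C9: a hydrogen, the hydroxyl oxygen O12, and a double bond to a nitrogen that bears one hydrogen.

The second reaction's left side has a chain of three carbons. C10 is one end of it. C10 carries a hydrogen and a double bond to N2, and N2 bears one hydrogen. The middle carbon of the chain is a ketone carbon. The far carbon belongs to an aldehyde group. The partner is water. O6 is its oxygen, and H6 is one of its hydrogens.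

Now I read across the arrows. I go back to the first reaction. C9-O12 breaks. N5-O12 forms. The hydroxyl group that stood on C9 now stands on N5. C1-C9 forms. C1-N5 drops to a single bond. I check each atom on the right side. N5 has three single bonds: to C1, to the amino nitrogen and to O12. C1 has two hydrogens, plus its bonds to N5 and C9. C9 keeps its hydrogen and its double bond to nitrogen. What is there at the end that was not there at the start? A carbon-carbon bond and a nitrogen-oxygen bond. Neither starting structure has one. Two bonds form and one breaks. At the transition state the reacting atoms C1, N5, O12 and C9 make a ring of four atoms. I walk round it: C1 to N5, N5 to O12, O12 to C9, C9 to C1. Every side of that ring is a bond on my list.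

Then the second reaction. O6-H6 breaks. C10-H6 forms. N2-O6 forms. C10-N2 drops to a single bond. Again I check each atom. C10 now has two hydrogens, plus its bonds to N2 and to the ketone carbon. N2 has one hydrogen, plus its bonds to C10 and O6. O6 keeps its other hydrogen, so it is a hydroxyl group on N2. The ketone group and the aldehyde group stand on both sides as drawn. The new bonds at the end are a nitrogen-oxygen bond and a carbon-hydrogen bond. Two bonds form and one breaks here as well. At the transition state the reacting atoms C10, N2, O6 and H6 make a ring of four atoms. I walk round it too: C10 to N2, N2 to O6, O6 to H6, H6 to C10.

Now I set the drawings side by side. Each left side has a carbon-nitrogen double bond, and each right side has that bond single. In each, an oxygen lands on that nitrogen. In each, the atom that parts from the oxygen lands on the carbon end. In the first reaction that atom is a carbon. In the second reaction it is a hydrogen. Both rings of four have a carbon, a nitrogen and an oxygen at three corners, and the fourth corner differs.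

The surroundings differ as well. The reacting nitrogen of the first reaction bears an amino group, and that of the second reaction bears a hydrogen. The reacting carbon of the first reaction is a plain methylene end. The reacting carbon of the second reaction bears the ketone side of the chain. The oxygen comes off a carbon in the first reaction and out of water in the second reaction. I look at the hydrogens in both drawings: one or more of the bonds that form or break in the second reaction end at a hydrogen atom, in the first reaction none does; both start from two molecules and end as one; the two are paired because their electronic barriers lie within 5.0 kcal/mol, their heavy atoms within three, they share no molecule and are not of one class.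

Each barrier is counted from the separated molecules; all stand at ωB97M-V/def2-TZVP on geometries from B3LYP-D3(BJ)/def2-SVP in the gas phase. Zero-point and thermal terms come from a frequency calculation at B3LYP-D3(BJ)/def2-SVP, at 298.15 K. From electronic energy to free energy, the first reaction's barrier in kcal/mol reads 74.2 (electronic energy), 74.7 (zero-point energy added), 73.8 (enthalpy), 86.5 (free energy, harmonic, 1 atm), 84.7 (free energy, low modes after Grimme, 1 M). The barrier of the second reaction, kind by kind, in kcal/mol: 69.2 (electronic energy), 68.9 (with zero-point energy), 67.3 (enthalpy), 78.7 (free energy, harmonic, 1 atm), 76.9 (free energy, low modes after Grimme, 1 M). From 1 atm to 1 M both free-energy barriers fall by 1.9 kcal/mol at 298.15 K (RT ln 24.46): in each reaction two molecules become one saddle point. The low modes' treatment after Grimme moves the first reaction's barrier by +0.1 and the second's by +0.1 kcal/mol in the last step, apart from the standard state. In electronic energy the first reaction's barrier is the higher by 5.0 kcal/mol, in free energy (low modes after Grimme, 1 M) by 7.8 kcal/mol: the gap has grown by 2.8 kcal/mol. Zero-point energy changes the first reaction's barrier less the second's by +0.8, the step to enthalpy by +0.7, the step to free energy by +1.3 and the last step by 0.0 kcal/mol; a plus raises the first reaction's barrier against the second's. Of the four steps the step to free energy moves the gap most; among pairs of this kind (a hydrogen at the changing bonds in one reaction alone; both from two molecules to one) chosen as this one is, computed alike, in which one step leads at all, it is that step in 42 of every 100. Going from enthalpy to free energy (harmonic, 1 atm) moves the first reaction's barrier by +12.7 and the second reaction's by +11.4 kcal/mol: the first reaction's step is the higher by 1.3 kcal/mol. The first reaction: translation +10.5, rotation +4.8, vibrations -2.6 kcal/mol: together the step of +12.7 kcal/mol from enthalpy to free energy (harmonic, 1 atm). The second reaction's step from enthalpy to free energy (harmonic, 1 atm), +11.4 kcal/mol, by its parts: +10.2 from translation, +2.7 from rotation, -1.5 kcal/mol from vibrations. The gap between the two steps comes from the motion of whole molecules (translation and rotation), 2.4 kcal/mol; 1.1 kcal/mol of it is taken back by the vibrations; the larger of the two differences comes from the motion of whole molecules in 82 of 100 pairs of this kind in which this step leads. In this pair, as in 67 of 100 of its kind, the lower zero-point step is that of the reaction with a hydrogen among the atoms whose bonds form or break; here every pair of the kind is counted, whichever step leads, and only the two zero-point steps are compared.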